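Which bonds have to be made and broken in `C[C:3](C)=[N+:2]=[N-:5].CS(=O)(=O)/[CH:8]=[CH:7]/C>>CS(=O)(=O)[C@@H:8]1[N:5]=[N:2][C:3](C)(C)[C@H:7]1C`? The step drawn here, read from left to right, is a 1,3-dipolar cycloaddition of a diazo compound to an alkene.

You need two new bonds. C3-C7 forms between the substituted carbon of the diazo compound and one alkene carbon, and N5-C8 forms between the terminal nitrogen and the other alkene carbon. And what breaks? As drawn, no atom parts from a neighbour it was bonded to. C3-N2 drops to a single bond, and C7-C8 drops to a single bond. You also see N2 and N5 joined by a double bond on both sides of the arrow.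

Now take the molecules one at a time. In the diazo compound, `C[C:3](C)=[N+:2]=[N-:5]`, C3 carries two methyl groups and no hydrogen. N2 has a formal plus charge, and the terminal N5 has a formal minus charge. What is its partner? The alkene `CS(=O)(=O)/[CH:8]=[CH:7]/C` has one hydrogen on each of C7 and C8. C8 bears the methylsulfonyl group, attached through sulfur, and C7 bears a methyl group. These two groups stand trans across C7-C8 as drawn.

What is new in the product? You get `CS(=O)(=O)[C@@H:8]1[N:5]=[N:2][C:3](C)(C)[C@H:7]1C`, with a ring of five atoms closed by the two new bonds and with no formal charges left. C3 is now a ring carbon that keeps its two methyl groups, and C7 and C8 are now stereocentres.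

Gas phase, electronic energies, barriers from the separated molecules; the geometries come from B3LYP-D3(BJ)/def2-SVP. The barrier of this step: 2.9 kcal/mol at B3LYP-D3(BJ)/def2-SVP; 7.1 kcal/mol at B3LYP-D3(BJ)/def2-TZVP; the move, +4.2 kcal/mol. For that change the class's median is +2.9 kcal/mol over 633 steps computed alike; eight of ten lie between +2.1 kcal/mol and +4.3 kcal/mol; this step lies inside that span. For a next step of this class computed alike: add the class's median to the barrier at B3LYP-D3(BJ)/def2-SVP and allow for 1.4 kcal/mol: so near the sum came to the barrier at B3LYP-D3(BJ)/def2-TZVP in eight of ten or more of these steps. This step's own sum, 5.8 kcal/mol, misses its barrier at B3LYP-D3(BJ)/def2-TZVP by 1.3 kcal/mol: within the allowance.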